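For the step `FC(F)(F)c1cccc(S[C:8]([O:7][CH2:9][CH:5]=[CH2:1])=[S:2])c1>>FC(F)(F)c1cccc(S[C:8](=[O:7])[S:2][CH2:1][CH:5]=[CH2:9])c1`, which bonds change, in what sequence, and how high is the barrier?

In the reactant, C8 carries three heteroatoms: S2 by a double bond, O7 by a single bond, and a second sulfur that bears an aromatic ring with a trifluoromethyl group. O7 bears the allyl chain. Its methylene carbon C9 is bonded to O7, C5 is the middle carbon, and C1 is the terminal methylene carbon of the drawn double bond. In the product the chain sits on S2 through C1, O7 is a carbonyl oxygen on C8, and the sulfur with the aromatic ring stays on C8 in both structures. As drawn, S2-C1 forms and O7-C9 breaks. S2-C8 drops to a single bond and C8-O7 rises to a double bond. C5-C1 drops to a single bond and C9-C5 rises to a double bond.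

As drawn, from left to right, this step is a concerted [3,3] rearrangement of an O-allylic thiono compound to the S-allylic thiolo compound.

The forecaster reasoned that the shift would pass through one cyclic transition state and run in one stage. It reasoned that S2-C1 would be long and only partly formed at the transition state because sulfur would make longer bonds than oxygen. The forecaster expected O7-C9 to be stretched by then, so that bond breaking would run ahead of bond formation. The forecaster judged that the transition state would be central. The forecaster reasoned that a boat arrangement would add to the barrier compared with a chair.

In what follows, the level is B3LYP-D3(BJ)/def2-SVP in the gas phase and the energies are given in electronic energy, unless something else is named; a barrier is counted from the minimum at the reactant end of the path. By bond order is meant the Wiberg bond order in the IAO basis.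

The two bonds to watch are S2-C1 and O7-C9: at 2% of the stretch of the path in which the bonds change the electronic energy at B3LYP-D3(BJ)/def2-SVP in the gas phase is 14.5 kcal/mol above the minimum at the reactant end of the path, with S2-C1 at 2.86 Å (bond order 0.05), O7-C9 at 1.52 Å (0.81).

Where does the transition state lie? The transition state comes at 33% of the stretch of the path in which the bonds change. On its position along the path, the blind forecast that the transition state would be central does not hold: judged by how far the bond changes have come, the transition state is early.

How high is that saddle point? The calculation gives a barrier of 28.3 kcal/mol in electronic energy above the minimum at the reactant end of the path at ωB97M-V/def2-TZVP//B3LYP-D3(BJ)/def2-SVP in the gas phase. The path itself has a barrier of 23.4 kcal/mol in electronic energy above the minimum at the reactant end of the path at B3LYP-D3(BJ)/def2-SVP in the gas phase. The blind forecast of 28.0 kcal/mol for the barrier in electronic energy above the minimum at the reactant end of the path at B3LYP-D3(BJ)/def2-SVP in the gas phase came out 4.6 kcal/mol too high.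

Do the bonds change together or one after the other? The blind forecast that O7-C9 would change before S2-C1 along the path holds: along the path S2-C1 lags behind O7-C9. O7-C9 is half changed at 31% of the stretch of the path in which the bonds change, and S2-C1 is half changed at 50% of that stretch. The blind forecast that the path would run in one stage holds: along the path the bonds change in one stage.

Now look again at S2-C1 and O7-C9 at the saddle point: at 33% of the stretch of the path in which the bonds change the electronic energy at B3LYP-D3(BJ)/def2-SVP in the gas phase is 23.4 kcal/mol above the minimum at the reactant end of the path, with S2-C1 at 2.66 Å (bond order 0.26), O7-C9 at 1.90 Å (0.42).

At 33% of that stretch the path is not yet at its end: the energy there lies 36.6 kcal/mol above the minimum at the product end of the path. The whole step has a reaction energy of -13.2 kcal/mol in electronic energy between the minima at the two ends of the path at B3LYP-D3(BJ)/def2-SVP in the gas phase.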